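Notes for later me, kept strictly to the labels. Reactant end of the path: the two partners, each bond as drawn on the left of `C[C:5](C)=[N+:8]=[N-:2].C[C:7]#[C:4]c1ccoc1>>C[C:5]1(C)[N:8]=[N:2][C:7](C)=[C:4]1c1ccoc1`.

The step drawn here, read from left to right, is a 1,3-dipolar cycloaddition of a diazo compound to an alkyne.

Read the left side atom by atom. In the diazo partner, C5 carries two methyl groups and a double bond to N8. N8 has the formal plus charge and a double bond to N2, and N2, the terminal nitrogen, has the formal minus charge. In the alkyne, C7 carries a methyl group, C4 carries the furan ring, and C4-C7 is the triple bond.

Now the right side. Two bonds form: C5-C4 and N2-C7. C5, N8, N2, C7 and C4 make up a five-membered ring as drawn, and the formal charges are gone. C5-N8 drops to a single bond. C4-C7 is double on the right, and N8-N2 is drawn double on both sides. The furan ring and the three methyl groups stay as drawn on both sides. C5 ends up as a ring carbon with both of its methyl groups and a bond to C4.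

Conventions for these notes: unless the sentence names something else, read every energy as electronic energy at B3LYP-D3(BJ)/def2-SVP in the gas phase and every barrier as measured from the complex of the two partners. Also, by bond order is meant the Wiberg bond order in the IAO basis, by charge the IAO charge.

Where does the transition state lie? The transition state comes at 32% of the stretch of the path in which the bonds change.

Look at C5-C4 and N2-C7 at that spot: once 32% of the stretch of the path in which the bonds change lies behind, the electronic energy at B3LYP-D3(BJ)/def2-SVP in the gas phase has come to 17.8 kcal/mol above the complex of the two partners; C5-C4 measures 2.34 Å (bond order 0.25), N2-C7 measures 2.23 Å (0.28).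

How far have the forming bonds come at the transition state? At the transition state the two forming bonds stand, on average, at 25% of their change in bond order; under 40% counts as early and over 60% as late, so it is early; the per cent of the stretch measures something else, the place on the way.

How high is the barrier? The climb comes out as a barrier of 17.8 kcal/mol above the complex of the two partners, in electronic energy at B3LYP-D3(BJ)/def2-SVP in the gas phase. Beside it stands a barrier of 18.7 kcal/mol above the complex of the two partners, in electronic energy at ωB97M-V/def2-TZVP//B3LYP-D3(BJ)/def2-SVP in the gas phase.

The path runs in one stage.

Next stop on the way to the ring, with the eye again on C5-C4 and N2-C7: once 75% of the stretch of the path in which the bonds change lies behind, the electronic energy at B3LYP-D3(BJ)/def2-SVP in the gas phase has come to 11.8 kcal/mol below the complex of the two partners; C5-C4 measures 1.82 Å (bond order 0.80), N2-C7 measures 1.76 Å (0.81).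

From the point at 75% of that stretch the energy has 37.3 kcal/mol yet to fall to the minimum at the product end of the path. The step as a whole comes with a reaction energy of -49.1 kcal/mol between the minima at the two ends of the path, in electronic energy at B3LYP-D3(BJ)/def2-SVP in the gas phase.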